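The bonds to be made and broken are read from `CCOC(=O)c1ccc[c:9]([N+:6]#[C-:4])c1>>CCOC(=O)c1ccc[c:9]([C:4]#[N:6])c1`: C9-C4 forms and C9-N6 breaks. C9 is the ring carbon shared by both changes, and it carries the isocyano group on the left of the arrow and the cyano group on the right. It has three neighbours on each side of the arrow: two ring carbons and one atom of the group. Its third neighbour is a nitrogen in the reactant and a carbon in the product. N6 and C4 are joined by a triple bond on both sides of the arrow, so no bond between them appears among the changes. What moves is therefore a two-atom unit that keeps its atoms and changes the end by which it is attached to the ring. In the reactant N6 is the attached end: its neighbours are C9 and C4, and it bears a formal positive charge, while C4 is terminal and bears a formal negative charge. In the product C4 is the attached end, its neighbours are C9 and N6, N6 is terminal, and neither atom bears a formal charge. The six-membered ring stays intact as drawn. The ethyl ester group stands meta to C9 on both sides of the arrow, with one ring carbon between its point of attachment and C9, and none of its bonds appears among the changes. No second molecule is drawn, so the step is the rearrangement of a single molecule, and the reactant and the product are isomers. How high is the saddle point that connects these two isomers? No structure was relaxed in a solvent: each number there rests on single points at the gas-phase geometries and is set against the gas phase; energies are electronic, at B3LYP-D3(BJ)/def2-SVP, the barrier counted from the minimum at the reactant end of the path; 0.5 kcal/mol or less counts as about the same. For the exchange of neighbours at C9 the calculation finds a barrier of 42.2 kcal/mol in the gas phase. The saddle point in question links the isocyano form to the cyano form of the ester. In the conductor-like model acetonitrile raises the barrier by 0.5 kcal/mol and toluene raises it by 0.3 kcal/mol: both count as about the same as in the gas phase. In SMD acetonitrile lowers the barrier by 0.3 kcal/mol and toluene lowers it by 0.2 kcal/mol: both count as about the same as in the gas phase. The two continuum models part most for acetonitrile: SMD gives a barrier 0.8 kcal/mol lower than the conductor-like model. By charge is meant the IAO charge. The labelled atoms are C9, the ring carbon, N6, the nitrogen of the isocyano group, and C4, the terminal carbon of that group, and at them C9-C4 forms and C9-N6 breaks. Signs aside, the labelled atoms bear about as much charge at the transition state as at the reactant end of the path. Take 100 steps computed alike whose labelled atoms bear about as much charge, signs aside, at the transition state: acetonitrile in the conductor-like model lowers the barrier in 55 of them, leaves it about the same in 33 and raises it in 12; this step is among the 33 with about the same barrier; in SMD acetonitrile leaves this step's barrier about the same.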